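Let us take the structures as drawn, and you can follow along with a pencil: `COc1cccc(/[CH:1]=[CH:9]/[CH2:4][SiH3:2])c1>>COc1cccc([C@H:1]([CH:9]=[CH2:4])[SiH3:2])c1`. Start on the left. C1 carries an aryl ring, a benzene ring with a methoxy group meta to the chain, and C1 is doubly bonded to C9. C9 bears one hydrogen and is joined to C4, a methylene carbon. C4 holds the silyl group through Si2, which has three hydrogens of its own.

Now look to the right. Si2 sits on C1, and C1 carries four different groups: the aryl ring, the silyl group, one hydrogen and C9. C9 and C4 make up a vinyl group with a terminal methylene. The atoms C1, C9 and C4 form a chain of three carbons, and you can see that Si2 is bonded to one end of that chain on the left and to the other end on the right.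

The step drawn here, read from left to right, is a 1,3-silyl shift of an allylsilane.

Ask yourself which bonds have to change. Si2-C1 forms and Si2-C4 breaks. C4-C9 rises to a double bond, and C9-C1 drops to a single bond. C9 keeps C1 and C4 as neighbours on both sides of the drawing, and the ring with its methoxy group keeps all its bonds.

Two conventions come with our walk along the path. The bond orders are of Wiberg's kind, in the IAO basis. Barriers are counted from the minimum at the reactant end of the path; unless something else is named they are given in electronic energy, in the gas phase, at B3LYP-D3(BJ)/def2-SVP.

So where does the transition state lie? The transition state lies at 52% of the stretch of the path in which the bonds change. Keep your eye on Si2 at that point, with its bonds to C1 and C4. At 52% of the stretch of the path in which the bonds change the electronic energy at B3LYP-D3(BJ)/def2-SVP in the gas phase is 48.2 kcal/mol above the minimum at the reactant end of the path, with Si2-C1 at 2.34 Å (bond order 0.24), Si2-C4 at 2.41 Å (0.22).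

How far have the bond changes come there? Judged by how far the bond changes have come at the transition state, 52% on average (under 40% early, over 60% late), the transition state is central; the per cent of the stretch says where it lies on the way, which is another measure.

And how high is that saddle point? The calculation gives a barrier of 48.2 kcal/mol in electronic energy above the minimum at the reactant end of the path at B3LYP-D3(BJ)/def2-SVP in the gas phase, and next to it stands a barrier of 47.2 kcal/mol in electronic energy above the minimum at the reactant end of the path at ωB97M-V/def2-TZVP//B3LYP-D3(BJ)/def2-SVP in the gas phase.

The path has a single stage. Now go on along the path with me, and watch Si2-C1 and Si2-C4 once more. At 100% of the stretch of the path in which the bonds change the electronic energy at B3LYP-D3(BJ)/def2-SVP in the gas phase is 21.3 kcal/mol above the minimum at the reactant end of the path, with Si2-C1 at 1.97 Å (bond order 0.79), Si2-C4 at 2.83 Å (0.04).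

At 100% of that stretch the path is not yet at its end: the energy there lies 15.1 kcal/mol above the minimum at the product end of the path. The step has a reaction energy in electronic energy between the minima at the two ends of the path at B3LYP-D3(BJ)/def2-SVP in the gas phase that comes to 6.2 kcal/mol.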